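On seeing `C[Si:6](C)(C)[O:9]/[CH:1]=[CH:8]\[C:7](C1CC1)=[O:2]>>C[Si:6](C)(C)[O:2]/[C:7](C1CC1)=[CH:8]\[CH:1]=[O:9]` the forecaster thought of a trimethylsilyl group moving between the two oxygens of a single molecule. As drawn, from left to right, this step is a 1,5-shift of a silyl group between the two oxygens of a silyl enol ether of a 1,3-dicarbonyl compound.

What does the drawing itself settle? On the left, silicon sits on O9, and the chain runs from O9 through C1, C8 and C7 to O2, with the cyclopropyl ring on C7. On the right, silicon sits on O2, and O9 is the oxygen of an aldehyde group. O2-Si6 forms and O9-Si6 breaks. C7-C8 rises to a double bond and C1-O9 rises to a double bond; O2-C7 drops to a single bond and C8-C1 drops to a single bond. The carbon skeleton stays as it is.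

How high should the barrier be? The forecaster reasoned that the geometry at C8-C1 would bring O9 and O2 to the same side. It pictured silicon bound to both oxygens at once in a cyclic transition state. It expected silicon to be five-coordinate there and to tolerate that hypervalent arrangement well. The forecaster reasoned that silicon would need a lower barrier than a carbon group would for the same shift. It expected some price as well, because both carbon-oxygen bonds would have to change their order along with the silicon transfer.

How long should the two silicon-oxygen distances be at the saddle point? The forecaster judged that the two ends of the path would lie close in energy. It expected the conjugation of the ketone with the cyclopropyl ring in the reactant and the more substituted enol ether in the product to offset each other. A shift between two chemically similar oxygens should then pass through a nearly symmetric transition state. The forecaster reasoned that both distances would stretch to a similar degree. It expected the forming bond to O2 to stay slightly longer than the breaking bond to O9, because O2 would still be partly a carbonyl oxygen at the saddle point.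

Where along the path should that point lie? The forecaster concluded that a nearly symmetric transition state would stand centrally.

Now to the calculation, and to the energy of the step. Here the level is ωB97M-V/def2-TZVP//B3LYP-D3(BJ)/def2-SVP in the gas phase, energies are told in electronic energy with zero-point energy and a barrier is measured from the minimum at the reactant end of the path, save where something else is named. For the step as a whole the calculation gives a 0.8 kcal/mol reaction energy at ωB97M-V/def2-TZVP//B3LYP-D3(BJ)/def2-SVP in the gas phase, in electronic energy with zero-point energy, between the minima at the two ends of the path. The shift has to pass a barrier of 10.4 kcal/mol at ωB97M-V/def2-TZVP//B3LYP-D3(BJ)/def2-SVP in the gas phase, in electronic energy with zero-point energy, above the minimum at the reactant end of the path. The blind forecast of 20.0 kcal/mol for the barrier in electronic energy with zero-point energy above the minimum at the reactant end of the path at ωB97M-V/def2-TZVP//B3LYP-D3(BJ)/def2-SVP in the gas phase came out 9.6 kcal/mol too high.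

What do the silicon-oxygen distances do? The path opens with O9-Si6 at 1.72 Å at the reactant end of the path and closes with O2-Si6 at 1.72 Å at the product end of the path. For the bond being made, the optimised structure has O2-Si6 at 1.95 Å at the transition state. The forecast of 1.97 Å for O2-Si6 came out 0.02 Å too long, which counts as a hit. The bond being given up stands, in the same structure, with O9-Si6 at 1.94 Å. The forecast of 1.90 Å for O9-Si6 came out 0.04 Å too short, which counts as a hit.

How is the electron density shared out at that point? The charges are IAO charges and the bond orders are of Wiberg's kind, in the IAO basis, at B3LYP-D3(BJ)/def2-SVP. Around silicon the calculation has an O2-Si6 bond order of 0.44 at the transition state and an O9-Si6 bond order of 0.45. Along the chain stand a C7-C8 bond order of 1.31 and a C1-O9 bond order of 1.43. The two remaining bonds of the chain show an O2-C7 bond order of 1.39 and a C8-C1 bond order of 1.41.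

And the charges on the three atoms of the transfer? Silicon shows 1.29 e on Si6 at the reactant end of the path, then 1.25 e on Si6 at the transition state. The oxygen that starts with the silyl group shows -0.52 e on O9 at the reactant end of the path, then -0.46 e on O9 at the transition state. The oxygen that receives it shows -0.48 e on O2 at the reactant end of the path, then -0.48 e on O2 at the transition state.

Last comes the position of the transition state along the path. Counted against the two ends, O2-Si6 stands at 61% of its change in bond order. For the partner bond, O9-Si6 stands at 37% of its change in bond order. The two forming and breaking bonds have made 49% of their change in bond order on average. The blind forecast that the transition state would be central holds: this is a central transition state.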